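Which bonds form on each of the four paths by which a methylated ring diene adds across the carbon-oxygen double bond of an aldehyde, and how high is each barrier?

The diene is `C[C:5]1=[CH:9]C[CH:2]=[CH:8]1`, a five-membered carbon ring. Its reacting ends are C9 and C2, joined to each other through the ring methylene group. C9 is bonded to C5, and C5 carries the methyl group. C2 is bonded to C8, which carries a hydrogen. The aldehyde is `FC(F)C[CH:6]=[O:4]`. Its carbon C6 bears one hydrogen and the difluoroethyl chain, and it is double-bonded to O4.

Two bonds form on every path. The endo meta path, `C[C:5]1=[CH:9]C[CH:2]=[CH:8]1.FC(F)C[CH:6]=[O:4]>>C[C:5]1=[CH:8][C@H:2]2C[C@@H:9]1[C@@H:6](CC(F)F)[O:4]2`, forms C9-C6 and C2-O4, and the exo meta path forms the same two bonds on its way to `CC1=C[C@H]2C[C@@H]1[C@H](CC(F)F)O2`. The endo para path, `C[C:5]1=[CH:9]C[CH:2]=[CH:8]1.FC(F)C[CH:6]=[O:4]>>C[C:5]1=[CH:8][C@H:2]2C[C@@H:9]1[O:4][C@H:6]2CC(F)F`, forms C2-C6 and C9-O4, and the exo para path forms that pair on its way to `C[C:5]1=[CH:8][C@@H:2]2C[C@H:9]1[O:4][C@H:6]2CC(F)F`. On all four, C5-C8 rises to a double bond, C9-C5 and C8-C2 drop to single bonds, and C6-O4 drops to a single bond. At each transition state the reacting atoms form a ring of six atoms.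

What should the structures alone lead one to expect? The forecaster reasoned that the methyl group on C5 would raise the nucleophilic character of the adjacent terminus C9 above that of C2. It reasoned that C6 would be the electrophilic centre of the aldehyde and O4 its electron-rich end. The forecaster judged that matching C6 with C9 would decide the regiochemistry. The forecaster expected that the meta paths would have lower barriers than the para paths. The forecaster argued that the difluoroethyl chain would gain attractive contact with the ring in the endo arrangement and would lose it in the exo arrangement. The forecaster expected that endo would lie below exo within each regiochemistry, and that the split between meta and para would be larger than the split between endo and exo.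

Unless the sentence names something else, read every energy as electronic energy at ωB97M-V/def2-TZVP on geometries from B3LYP-D3(BJ)/def2-SVP in the gas phase and every barrier as measured from the separated molecules. The blind forecast that the barriers would rise in the order the endo meta path, the exo meta path, the endo para path and the exo para path holds as far as the calculation tells them apart: in rising order of the barrier in electronic energy above the separated molecules at ωB97M-V/def2-TZVP//B3LYP-D3(BJ)/def2-SVP in the gas phase: the endo meta path, 16.5 kcal/mol; the exo meta path, 17.6 kcal/mol; the endo para path, 19.4 kcal/mol, and the exo para path, 19.6 kcal/mol, about the same.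

Now the two meta paths side by side. The endo meta path is favoured over the exo meta path, of the paths computed. The gap between them is plain from the calculation: the barrier in electronic energy above the separated molecules at ωB97M-V/def2-TZVP//B3LYP-D3(BJ)/def2-SVP in the gas phase of the exo meta path lies 1.1 kcal/mol above that of the endo meta path. Across the two regiochemistries, the endo pair compares like this: the barrier in electronic energy above the separated molecules at ωB97M-V/def2-TZVP//B3LYP-D3(BJ)/def2-SVP in the gas phase of the endo meta path lies 2.9 kcal/mol below that of the endo para path. The whole series spans a range of 3.1 kcal/mol between the lowest and the highest value of the barrier in electronic energy above the separated molecules at ωB97M-V/def2-TZVP//B3LYP-D3(BJ)/def2-SVP in the gas phase in the series.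

What do the four saddle points look like? The transition state is central in all four paths. By bond order is meant the Wiberg bond order in the IAO basis, at B3LYP-D3(BJ)/def2-SVP.

The optimised geometry of the endo meta path has lengths of 1.95 Å for C9-C6 and 2.13 Å for C2-O4 at the transition state of the endo meta path. In bond order, C9-C6 has made 54% of its change in bond order, and C2-O4 has made 33% of its change in bond order. Put as a sequence, C9-C6 is further along than C2-O4 at the transition state of the endo meta path.

The exo para path forms the other pair of bonds, and its structure has lengths of 1.97 Å for C2-C6 and 2.14 Å for C9-O4 at the transition state of the exo para path. Here C2-C6 has made 53% of its change in bond order, and C9-O4 has made 33% of its change in bond order. The same question has this answer: at the transition state of the exo para path, C2-C6 is further along than C9-O4.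

Its endo partner has lengths of 1.91 Å for C2-C6 and 2.14 Å for C9-O4 at the transition state of the endo para path. The bond orders say that C2-C6 has made 57% of its change in bond order, and C9-O4 has made 33% of its change in bond order. Again the two new bonds differ: at the transition state of the endo para path, C9-O4 is less advanced than C2-C6.

The exo meta path completes the set with lengths of 1.94 Å for C9-C6 and 2.20 Å for C2-O4 at the transition state of the exo meta path. Its bond orders give this: C9-C6 has made 54% of its change in bond order, and C2-O4 has made 30% of its change in bond order. Between its two new bonds, at the transition state of the exo meta path, C2-O4 is less advanced than C9-C6.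

There remain the four bicyclic products at the far side of these saddle points. In rising order of the reaction energy in electronic energy between the separate, relaxed molecules of the two sides at ωB97M-V/def2-TZVP//B3LYP-D3(BJ)/def2-SVP in the gas phase: the endo para path, -15.4 kcal/mol, and the exo meta path, -15.2 kcal/mol, and the exo para path, -15.0 kcal/mol, and the endo meta path, -14.8 kcal/mol, about the same.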